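Which bonds have to be made, and which broken, in `COC(=O)[N-:9][N+:5](C)=[CH2:7].C[CH:8]=[CH2:2]>>COC(=O)[N:9]1[N:5](C)[CH2:7][C@@H:8](C)[CH2:2]1`? The step drawn here, read from left to right, is a 1,3-dipolar cycloaddition of an azomethine imine to an alkene. Two bonds form, C7-C8 and N9-C2. C7-N5 drops to a single bond, and so does C8-C2.

What is each molecule? One of them, `[CH2:7]=[N+:5](C)[N-:9]C(=O)OC`, offers a chain of three reacting atoms: N9, N5 and C7. C7 is a methylene end, joined to N5 by a double bond. N5 carries the formal positive charge and also bears a methyl group. N9 is bonded to N5, carries the formal negative charge and bears a methoxycarbonyl group. The other molecule, `[CH2:2]=[CH:8]C`, is propene. Its double bond joins C8 and C2. C2 is a methylene end with two hydrogens, and C8 bears one hydrogen and a methyl group.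

Which end meets which? Read the labels: the methylene end C7 bonds to C8, the carbon with the methyl group, and N9 bonds to the methylene end C2. The transition state of this step has the exo shape.

And what is new in the product, `COC(=O)[N:9]1[CH2:2][C@H:8](C)[CH2:7][N:5]1C`? It has a five-membered ring made of N9, N5, C7, C8 and C2, with the two nitrogens side by side. Each ring atom is formally neutral as drawn. N5 keeps its methyl group, N9 keeps its methoxycarbonyl group, and C8 is now a stereocentre bearing its methyl group and one hydrogen.

Barriers from the separated molecules, in electronic energy, in the gas phase, on geometries optimised at B3LYP-D3(BJ)/def2-SVP. 2.6 kcal/mol at B3LYP-D3(BJ)/def2-SVP, 7.8 kcal/mol at ωB97M-V/def2-TZVP: this step's barrier moves by +5.2 kcal/mol between the two. The class's own record, 95 steps computed alike: a median move of +5.7 kcal/mol, eight of ten from +5.0 kcal/mol to +7.1 kcal/mol: this step lies inside that span. In eight of ten or more of these steps the class's median, added to the barrier at B3LYP-D3(BJ)/def2-SVP, gave the barrier at ωB97M-V/def2-TZVP to within 1.4 kcal/mol: on a next step of the class computed alike allow for that much. Tried on this step: 8.3 kcal/mol expected, 7.8 kcal/mol found at ωB97M-V/def2-TZVP: off by 0.5 kcal/mol, inside the allowance.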